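The forecaster in this case had the structures, the bonds that change, the level, the medium and the question, and it had no number from the calculation: no energy, no distance, no bond order. The reaction in front of it was this one: `CC(C)C=[C:9]=[O:2].CO[C:3](C)=[C:1]=O>>CO[C@@:3]1(C)/[C:9](=C/C(C)C)[O:2][C:1]1=O`. 

As drawn, from left to right, this step is a [2+2] cycloaddition of two ketenes to a 4-alkylidene beta-lactone (the diketene type).

Partner A is `CC(C)C=[C:9]=[O:2]`, which bears O2 and C9, and partner B is `CO[C:3](C)=[C:1]=O`, which bears C1 and C3. In partner B, C3 bears a methoxy group and a methyl group and is double-bonded to C1, the carbonyl carbon. In partner A, C9 is the central carbon, double-bonded to O2 on one side and, on the other, to a carbon bearing an isopropyl group. The product is drawn with a four-membered ring. Two bonds form, C3-C9 and C1-O2, while C3-C1 and C9-O2 each drop to a single bond. C1 keeps its carbonyl oxygen, and C9 keeps its double bond to the carbon bearing the isopropyl group. What the drawings leave open is how far each of these changes has gone at the saddle point, and how high that saddle point lies.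

The forecaster reasoned, mistakenly, that the methoxy oxygen and the methyl group would push electron density onto C3; in fact the methoxy group donates toward the far carbon, C1, and C3 owes its nucleophilic character to the ketene oxygen. It reasoned that C9 would remain a good electrophile in partner A. C3 should then reach toward C9 first. Negative charge should then build on O2, and that oxygen should swing round to C1 as the ring closes. The forecaster expected a short C3-C9 contact at the transition state, and it expected a long C1-O2 contact there. The forecaster argued that the donor on C3 should stabilise the developing charge separation, and it expected that help to keep the barrier down. The forecaster pictured one forming bond well along and the other only beginning, and it concluded that the transition state would be central.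

The calculation locates a saddle point with a single imaginary frequency of 414i cm-1, and the path runs in one stage. The geometry of that saddle point is the natural place to begin. On the carbon side of the new ring, the optimised structure has C3-C9 at 1.91 Å at the transition state; the forecast of 2.05 Å for C3-C9 is 0.14 Å longer than the calculated value and counts as a hit. On the oxygen side, the computed geometry has C1-O2 at 2.47 Å; the forecast of 2.50 Å for C1-O2 is 0.03 Å longer than the calculated value and counts as a hit. For scale, the path closes with C3-C9 at 1.53 Å at the product end of the path and C1-O2 at 1.39 Å.

Distances give one measure of the advance along the path, and the electronic structure gives another. Turning to bond orders and charges, charges are IAO charges and bond orders are Wiberg bond orders in the IAO basis, at B3LYP-D3(BJ)/def2-SVP. The two new contacts appear at the saddle point with a C3-C9 bond order of 0.43 at the transition state and a C1-O2 bond order of 0.11. The two bonds drawn double in the partners appear with a C3-C1 bond order of 1.23 and a C9-O2 bond order of 1.60. Set against the full change between the ends of the path, C3-C9 stands at 46% of its change in bond order, and C1-O2 stands at 11% of its change in bond order. On average the two forming bonds stand at 28% of their change in bond order. The blind forecast that the transition state would be central does not hold: this is an early transition state.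

The motion across the saddle point can be read as well: C3-C9 makes up 69% of the stretching of the two forming bonds in the imaginary mode, and C1-O2 makes up 31% of the stretching of the two forming bonds in the imaginary mode. Between the molecules, partner A has taken up 0.39 e of charge at the transition state, and partner B has given up 0.39 e of charge at the transition state.

Energies come next. Unless something else is named, an energy here is an electronic energy at ωB97M-V/def2-TZVP on geometries from B3LYP-D3(BJ)/def2-SVP in the gas phase, and a barrier is counted from the complex of the two partners. Bringing the two molecules into their shapes at the saddle point has a price for each. The electronic distortion energy of partner B at B3LYP-D3(BJ)/def2-SVP in the gas phase, 12.0 kcal/mol, is smaller than that of partner A, 17.9 kcal/mol. Against that price stands an electronic interaction energy of -19.1 kcal/mol between the two distorted partners at the transition state at B3LYP-D3(BJ)/def2-SVP in the gas phase. The closing of the ring as a whole carries a reaction energy in electronic energy between the minima at the two ends of the path at ωB97M-V/def2-TZVP//B3LYP-D3(BJ)/def2-SVP in the gas phase that comes to -37.9 kcal/mol.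

Going from the gas phase to the SMD (solvation model based on density) continuum model of acetonitrile at B3LYP-D3(BJ)/def2-SVP, in electronic energy, lowers the barrier, counted from the separated molecules, by 1.6 kcal/mol. Going from the gas phase to the SMD (solvation model based on density) continuum model of toluene at B3LYP-D3(BJ)/def2-SVP, in electronic energy, moves the barrier, counted from the separated molecules, by 0.2 kcal/mol, which counts as about the same.

Now the height of the saddle point itself, across the functionals and basis sets applied. In the calculation, on the geometries optimised at B3LYP-D3(BJ)/def2-SVP, the saddle point's and those of the minima on both sides, the barrier in electronic energy above the complex of the two partners in the gas phase comes to 17.1 kcal/mol at B3LYP-D3(BJ)/def2-SVP, 15.7 kcal/mol at B3LYP-D3(BJ)/6-31G(d), 14.8 kcal/mol at PBE0-D3(BJ)/def2-SVP, 19.0 kcal/mol at ωB97X-D/6-311+G(d,p) and 17.7 kcal/mol at ωB97M-V/def2-TZVP. The blind forecast of 17.0 kcal/mol for the barrier in electronic energy above the complex of the two partners at ωB97M-V/def2-TZVP//B3LYP-D3(BJ)/def2-SVP in the gas phase lies 0.7 kcal/mol under the calculated value and counts as a hit.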